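Start with the reactant, `C[CH2:1][C@H:6](C=O)[N+:7](C)(C)[O-:3]`. C6 carries a formyl group, a hydrogen and the positively charged nitrogen N7. N7 bears two methyl groups and the oxygen O3, which is drawn with a negative formal charge. Next to C6 stands C1, a methylene carbon that holds a methyl group and the hydrogen H1. The chain O3, N7, C6, C1 links the charged oxygen to that hydrogen.

Which bonds must change? The drawn reaction settles it: `C[CH2:1][C@H:6](C=O)[N+:7](C)(C)[O-:3]>>C/[CH:1]=[CH:6]/C=O.C[N:7](C)[OH:3]`. H1-O3 forms, H1-C1 breaks and C6-N7 breaks, while C1-C6 rises to a double bond. The hydroxylamine `CN(C)O` leaves on each path. What remains is an alkene with a methyl group on C1 and a formyl group on C6.

Where, then, is the fork? The same bonds change on both paths. The paths differ by the alkene they give. The E-alkene path ends in `C/[CH:1]=[CH:6]/C=O`, with the methyl group and the formyl group on opposite sides of C1-C6. The Z-alkene path ends in `C/C=C\C=O`, with both groups on the same side. In both transition states, the formyl group is s-trans to the forming C1-C6 double bond.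

What should this arrangement do to the barriers? The forecaster reasoned that a hydrogen from the same carbon would move and the same group would leave on both paths. The forecaster argued that conjugation between the new double bond and the carbonyl would be open to both paths as well. The forecaster thought that a transition state held flat by the hydrogen transfer would force the methyl group and the formyl group toward each other on the Z-alkene path. The opposite placement on the E-alkene path should cost nothing. The forecaster judged that the formyl group would be a small partner in that repulsion, and it guessed a figure for the gap from there. The forecaster expected that the E-alkene path would have the lower barrier.

What follows is electronic energy at ωB97M-V/def2-TZVP on geometries from B3LYP-D3(BJ)/def2-SVP in the gas phase wherever nothing else is named, with each barrier counted from the reactant at its lowest located minimum. For the two computed barriers, the blind forecast that the E-alkene path would have the lower barrier holds: the barrier in electronic energy above the reactant at its lowest located minimum at ωB97M-V/def2-TZVP//B3LYP-D3(BJ)/def2-SVP in the gas phase on the E-alkene path, 23.8 kcal/mol, is lower than that on the Z-alkene path, 25.6 kcal/mol. The blind forecast of 1.5 kcal/mol for the gap by which the E-alkene path would lie below the other, both barriers taken in electronic energy above the reactant at its lowest located minimum at ωB97M-V/def2-TZVP//B3LYP-D3(BJ)/def2-SVP in the gas phase, came out 0.3 kcal/mol too small, which counts as a hit.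

What stands at the fork? In the calculation, the E-alkene path is favoured over the Z-alkene path, of the paths computed. As a gap, the barrier in electronic energy above the reactant at its lowest located minimum at ωB97M-V/def2-TZVP//B3LYP-D3(BJ)/def2-SVP in the gas phase of the Z-alkene path lies 1.8 kcal/mol above that of the E-alkene path.

Bond orders are Wiberg bond orders in the IAO basis, at B3LYP-D3(BJ)/def2-SVP. With that measure in hand, how far has each bond come at the two transition states? The transition state is central in both paths. At the E-alkene transition state, H1-O3 is less advanced than C6-N7, and at the E-alkene transition state, H1-C1 is less advanced than C6-N7. On H1 itself, H1-C1 and H1-O3 are about equally far along at the E-alkene transition state.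

The Z-alkene transition state comes next. At the Z-alkene transition state, C6-N7 is further along than H1-O3, and at the Z-alkene transition state, H1-C1 is less advanced than C6-N7. On H1 there, at the Z-alkene transition state, H1-C1 and H1-O3 are about equally far along. The two paths are about the same in the mean share of their change in bond order that the three forming and breaking bonds have made, the share of its change in bond order that H1-O3 has made, the share of its change in bond order that H1-C1 has made, the share of its change in bond order that C6-N7 has made and the synchronicity, all at the transition state.

What of the two sides of each reaction? As computed, the reaction energy in electronic energy between the separate, relaxed molecules of the two sides at ωB97M-V/def2-TZVP//B3LYP-D3(BJ)/def2-SVP in the gas phase on the E-alkene path, -0.5 kcal/mol, is lower than that on the Z-alkene path, 3.0 kcal/mol.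

And the barriers on the other computed scale? The barrier in electronic energy above the reactant at its lowest located minimum at B3LYP-D3(BJ)/def2-SVP in the gas phase on the E-alkene path, 10.5 kcal/mol, is lower than that on the Z-alkene path, 11.9 kcal/mol.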